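`C/[N:9]=[N+:1](\C)[N-:5]C(=O)C(F)(F)F.Cl[C:2]#[CH:6]`

What has to be known before anything can be said about one group? Start with what both reactions share. The partner is the same, `[CH:6]#[C:2]Cl`, with chlorine on C2 and hydrogen on C6. The chain of three nitrogens is the same too: N9 and N1 each carry a methyl group, and as drawn N1 bears the formal positive charge and N5 the formal negative one. In both reactions N9-C2 and N5-C6 form in the same step, and a ring of five atoms closes. N9-N1 drops to a single bond, and C2-C6 is drawn as a double bond in the product.

The trifluoroacetyl member is drawn as `C/[N:9]=[N+:1](\C)[N-:5]C(=O)C(F)(F)F.Cl[C:2]#[CH:6]>>C[N:9]1[N:1](C)[N:5](C(=O)C(F)(F)F)[CH:6]=[C:2]1Cl`, and the isopropyl member as `CC(C)[N-:5]/[N+:1](C)=[N:9]/C.Cl[C:2]#[CH:6]>>CC(C)[N:5]1[N:1](C)[N:9](C)[C:2](Cl)=[CH:6]1`. One thing differs: the group on N5. That group stands directly on a reacting atom, one end of the new bond N5-C6. N1 lies between it and N9, one end of the other new bond, N9-C2.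

Three matters are open. What does this exchange do to the barrier? Does either new bond change its standing against the other? Where does each reaction end?

Claims about energy need a stated basis: energies are given in electronic energy at ωB97M-V/def2-TZVP//B3LYP-D3(BJ)/def2-SVP in the gas phase, unless something else is named, and a barrier is counted from the separated molecules. On the barrier, the calculation is plain: from the trifluoroacetyl member to the isopropyl member the barrier in electronic energy above the separated molecules at ωB97M-V/def2-TZVP//B3LYP-D3(BJ)/def2-SVP in the gas phase goes up by 2.5 kcal/mol, from 12.5 kcal/mol to 15.0 kcal/mol.

That number says nothing yet about the transition states, and each has to be examined by itself. Progress along a bond also needs a measure: here, by bond order is meant the Wiberg bond order in the IAO basis, at B3LYP-D3(BJ)/def2-SVP. The group stands on N5. The bond to question now is N5-C6, set against N9-C2. In the computed structures, at the transition state of the trifluoroacetyl member, N5-C6 and N9-C2 are about equally far along. And with the isopropyl group on N5? N9-C2 and N5-C6 are about equally far along at the transition state of the isopropyl member.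

How far has each member travelled along its path when it reaches the saddle point? The transition state is early in both members. A sceptic then asks for the shares themselves, member against member: the two members are about the same in the mean share of their change in bond order that the two forming bonds have made, the share of its change in bond order that N9-C2 has made, the share of its change in bond order that N5-C6 has made and the synchronicity, all at the transition state.

Where does each reaction end? The reaction energy in electronic energy between the separate, relaxed molecules of the two sides at ωB97M-V/def2-TZVP//B3LYP-D3(BJ)/def2-SVP in the gas phase for the isopropyl member, -61.1 kcal/mol, is higher than that for the trifluoroacetyl member, -66.9 kcal/mol.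

One check remains: what does the method used for the geometries give for the two barriers? The barrier in electronic energy above the separated molecules at B3LYP-D3(BJ)/def2-SVP in the gas phase for the isopropyl member, 10.8 kcal/mol, is higher than that for the trifluoroacetyl member, 6.3 kcal/mol.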